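The reactant `[H]/N=C(\C)[C:6](=[O:5])[C:9](C)([OH:4])[CH3:2]` carries three functional groups on a short carbon chain. C6 is a ketone carbon, double-bonded to O5 and joined on one side to an imine carbon that bears a methyl group. On the other side C6 is joined to C9, a carbinol carbon with two methyl groups and the hydroxyl group made of O4 and H4. One of these methyl groups is C2. In the product `[H]/N=C(\C)[C:6]([OH:5])([CH3:2])[C:9](C)=[O:4]` the roles of the two carbons are exchanged. C2-C6 forms and C9-C2 breaks, which moves the methyl group from one carbon to its neighbour. O5-H4 forms and O4-H4 breaks, which passes the proton from one oxygen to the other. C9-O4 rises to a double bond, and C6-O5 drops to a single bond. The reacting atoms form a ring of six atoms at the transition state.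

From the structures alone, the forecaster reasoned that proton transfer and methyl shift would support each other. It reasoned that a proton moving toward O5 would make C6 more inviting to the methyl group, and that the carbonyl emerging at C9 would be helped by the loss of its proton. The forecaster pictured a bridging methyl carbon bound about equally to both carbons, so the two carbon-carbon bonds should change together. Reactant and product are both hydroxy ketones, and the forecaster thought that the step should therefore be close to thermoneutral, with a central transition state. The forecaster judged methyl a poor migrating group and expected the cyclic arrangement to be costly, so a high barrier was expected. It expected one continuous stage, with no intermediate on the way.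

Two conventions are needed to follow the path: what follows is electronic energy at B3LYP-D3(BJ)/def2-SVP in the gas phase wherever nothing else is named, with each barrier counted from the minimum at the reactant end of the path, and the bond orders are of Wiberg's kind, in the IAO basis and the charges are IAO charges.

The point to examine at the top of the profile is where the methyl carbon stands between its two partners and where the proton stands between the two oxygens: 55% into the stretch of the path in which the bonds change, the electronic energy at B3LYP-D3(BJ)/def2-SVP in the gas phase stands at 41.8 kcal/mol above the minimum at the reactant end of the path; C2-C6 is 1.93 Å long (bond order 0.46), O5-H4 is 1.57 Å long (0.21), C9-C2 is 2.11 Å long (0.34), O4-H4 is 1.05 Å long (0.64). As to its location, the transition state comes at 55% of the stretch of the path in which the bonds change. The climb from the reactant amounts to a 41.8 kcal/mol barrier in electronic energy above the minimum at the reactant end of the path at B3LYP-D3(BJ)/def2-SVP in the gas phase. A single-point energy on the same geometries yields a 43.7 kcal/mol barrier in electronic energy above the minimum at the reactant end of the path at ωB97M-V/def2-TZVP//B3LYP-D3(BJ)/def2-SVP in the gas phase. On the height of the climb, the blind forecast of 37.0 kcal/mol for the barrier in electronic energy above the minimum at the reactant end of the path at B3LYP-D3(BJ)/def2-SVP in the gas phase came out 4.8 kcal/mol too low.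

How do the methyl shift and the proton transfer relate in time? In the calculation, along the path O5-H4 lags behind C9-C2, and along the path O4-H4 lags behind C9-C2. For the two bonds to the proton, along the path O4-H4 and O5-H4 change together. Regarding the two carbon-carbon bonds, the blind forecast that the two bonds would change together along the path is one that the numbers lean against: they put the breaking of C9-C2 ahead of the forming of C2-C6, though not by enough on every measure for a firm call. The forecast that the transition state would be central does not hold: judged by how far the bond changes have come, the transition state is early.

Beyond the top, what remains to look at is the arrangement of the same four bonds near the product end of the stretch: 97% into the stretch of the path in which the bonds change, the electronic energy at B3LYP-D3(BJ)/def2-SVP in the gas phase stands at 8.9 kcal/mol above the minimum at the reactant end of the path; C2-C6 is 1.63 Å long (bond order 0.89), O5-H4 is 0.98 Å long (0.76), C9-C2 is 2.25 Å long (0.05), O4-H4 is 1.72 Å long (0.10). Concerning the shape of the profile as a whole, the blind forecast that the path would run in one stage holds: the path has a single stage.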